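I start with the drawing, and this is the step: `COC(=O)C[C:8](=[O:6])[CH2:9][SiH:7](C)C>>COC(=O)C[C:8]([O:6][SiH:7](C)C)=[CH2:9]`. C8 is a ketone carbon, and O6 is its oxygen. C9 is the methylene beside it. C9 carries Si7. Si7 bears two methyl groups and a hydrogen. On the other side of C8 sits a second methylene, and beyond it the ester group. Now the bonds as drawn. Si7-O6 forms. Si7-C9 breaks. C9-C8 rises to a double bond. C8-O6 drops to a single bond.

As drawn, from left to right, this step is a 1,3-shift of a silyl group from carbon to oxygen.

What should that cost? The forecaster pictured silicon bridging C9 and O6 in a cyclic transition state. It thought the hydrogen and the two methyl groups on Si7 would ease that bridging. The forecaster reasoned that the new silicon-oxygen bond would outweigh the silicon-carbon bond and the trade of one double bond for the other. It expected a moderate release of energy, since the alkene at C9 would have no substituent to stabilize it. From these points it reasoned toward a barrier and a reaction energy.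

Now I need a number. The level is ωB97M-V/def2-TZVP//B3LYP-D3(BJ)/def2-SVP in the gas phase and the energies are given in electronic energy, unless something else is named; a barrier is counted from the reactant at its lowest located minimum. For this saddle point the calculation gives a 30.8 kcal/mol barrier in electronic energy above the reactant at its lowest located minimum at ωB97M-V/def2-TZVP//B3LYP-D3(BJ)/def2-SVP in the gas phase. As for the climb, the blind forecast of 30.0 kcal/mol for the barrier in electronic energy above the reactant at its lowest located minimum at ωB97M-V/def2-TZVP//B3LYP-D3(BJ)/def2-SVP in the gas phase lies 0.8 kcal/mol under the calculated value and counts as a hit.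

That is one number among several, so I go through the kinds of energy in turn. Zero-point energy is my first addition, and I get a 29.7 kcal/mol barrier in electronic energy with zero-point energy above the reactant at its lowest located minimum at ωB97M-V/def2-TZVP//B3LYP-D3(BJ)/def2-SVP in the gas phase. Enthalpy comes next, with a 29.4 kcal/mol barrier in enthalpy above the reactant at its lowest located minimum at ωB97M-V/def2-TZVP//B3LYP-D3(BJ)/def2-SVP in the gas phase. The free energy of activation is the gap in free energy between the saddle point and the reactant minimum, the quantity that enters the rate. The harmonic treatment brings a 30.7 kcal/mol barrier in free energy (harmonic, 1 atm) above the reactant at its lowest located minimum at ωB97M-V/def2-TZVP//B3LYP-D3(BJ)/def2-SVP in the gas phase. Giving the low modes their own treatment brings a 30.3 kcal/mol barrier in free energy (low modes after Grimme, 1 atm) above the reactant at its lowest located minimum at ωB97M-V/def2-TZVP//B3LYP-D3(BJ)/def2-SVP in the gas phase. I change the standard state now. That step yields a 30.7 kcal/mol barrier in free energy (harmonic, 1 M) above the reactant at its lowest located minimum at ωB97M-V/def2-TZVP//B3LYP-D3(BJ)/def2-SVP in the gas phase. With the low modes treated too, I have a 30.3 kcal/mol barrier in free energy (low modes after Grimme, 1 M) above the reactant at its lowest located minimum at ωB97M-V/def2-TZVP//B3LYP-D3(BJ)/def2-SVP in the gas phase.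

I keep the geometries and change the method. On the geometries optimised at B3LYP-D3(BJ)/def2-SVP, the saddle point's and those of the minima on both sides, the barrier in electronic energy above the reactant at its lowest located minimum in the gas phase comes to 34.6 kcal/mol at B3LYP-D3(BJ)/def2-SVP, 33.6 kcal/mol at M06-2X/6-31G(d), 31.6 kcal/mol at M06-2X/def2-TZVP, 31.4 kcal/mol at PBE0-D3(BJ)/def2-TZVP and 30.8 kcal/mol at ωB97M-V/def2-TZVP. I take two of these against the starting method. Going from B3LYP-D3(BJ)/def2-SVP to M06-2X/def2-TZVP//B3LYP-D3(BJ)/def2-SVP, in electronic energy in the gas phase, lowers the barrier, counted from the reactant at its lowest located minimum, by 3.0 kcal/mol. The second comparison is this: going from B3LYP-D3(BJ)/def2-SVP to PBE0-D3(BJ)/def2-TZVP//B3LYP-D3(BJ)/def2-SVP, in electronic energy in the gas phase, lowers the barrier, counted from the reactant at its lowest located minimum, by 3.2 kcal/mol.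

Last, I wrap the molecule in a continuum. Going from the gas phase to a conductor-like polarizable continuum model of toluene at B3LYP-D3(BJ)/def2-SVP, in electronic energy, moves the barrier, counted from the reactant at its lowest located minimum, by 0.4 kcal/mol, which counts as about the same. I swap the model and keep the solvent. Going from the gas phase to the SMD (solvation model based on density) continuum model of toluene at B3LYP-D3(BJ)/def2-SVP, in electronic energy, moves the barrier, counted from the reactant at its lowest located minimum, by 0.6 kcal/mol, which counts as about the same. Now I take the other solvent. Going from the gas phase to a conductor-like polarizable continuum model of acetonitrile at B3LYP-D3(BJ)/def2-SVP, in electronic energy, moves the barrier, counted from the reactant at its lowest located minimum, by 0.9 kcal/mol, which counts as about the same. One swap of model remains. Going from the gas phase to the SMD (solvation model based on density) continuum model of acetonitrile at B3LYP-D3(BJ)/def2-SVP, in electronic energy, moves the barrier, counted from the reactant at its lowest located minimum, by 0.8 kcal/mol, which counts as about the same.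

Where does the step lead? The path has a reaction energy in electronic energy between the minima at the two ends of the path at ωB97M-V/def2-TZVP//B3LYP-D3(BJ)/def2-SVP in the gas phase that comes to -9.0 kcal/mol. I also note a reaction energy in electronic energy between the minima at the two ends of the path at B3LYP-D3(BJ)/def2-SVP in the gas phase that comes to -6.5 kcal/mol. The step shows a reaction energy in electronic energy between the separate, relaxed molecules of the two sides at ωB97M-V/def2-TZVP//B3LYP-D3(BJ)/def2-SVP in the gas phase that comes to -9.1 kcal/mol. The blind forecast of -12.0 kcal/mol for the reaction energy in electronic energy between the separate, relaxed molecules of the two sides at ωB97M-V/def2-TZVP//B3LYP-D3(BJ)/def2-SVP in the gas phase lies 2.9 kcal/mol under the calculated value.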